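`O=C(C)C[C@H]1OC([C:8](=[CH2:9])[C@H]1CC1=C(CCC1=O)C)=O.F[C:1](F)F`

The bonds at issue are C9-C1 and C9-C8 in the reaction `O=C(C)C[C@H]1OC([C:8](=[CH2:9])[C@H]1CC1=C(CCC1=O)C)=O.F[C:1](F)F>>C1CC(=C(C[C@@H]2[C:8]([CH2:9][C:1](F)(F)F)C(=O)O[C@@H]2CC(=O)C)C1=O)C`. The drawing shows an attack of a carbon radical at the unsubstituted end of an alkene that bears a carbonyl group. C9-C1 is the new bond, joining the methylene carbon C9 of the substrate to C1 of the trifluoromethyl radical. C9-C8 falls to a single bond, and no bond breaks as drawn. C1 carries three fluorine atoms. C9 carries two hydrogen atoms and no other group. C8 carries the carbonyl carbon of an ester group and a ring carbon that bears the side chain to a cyclic enone; in the product, C8 is drawn as the radical carbon. The substrate holds two five-membered rings: the cyclic ester and the enone. How far apart are C9 and C1 at the transition state, and how much has C9-C8 stretched there? The alkene of the substrate has C9-C8 measuring 1.32 Å at the reactant end. The calculation places C9-C1 at 2.47 Å at the transition state, beside C9-C8 at 1.34 Å in the transition structure. Next come C9-C1 at 1.52 Å at the path's end and C9-C8 at 1.48 Å at the end of the path. What remains open is the energy of the step. For the energies, numbers mean gas-phase free energy (Grimme's treatment of low modes, at 298 K and 1 atm), counted from the two partners' complex. The source of the energies and geometries is the neural network potential OrbMol v2. How high is the barrier? The climb comes out as a barrier of 1.9 kcal/mol. Where does the step end? This step carries a -38.7 kcal/mol reaction energy from start to end of the path. One conformer and arrangement of the partners was followed, and a lower one is not ruled out. The potential imitates ωB97M-V with def2-TZVPD.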